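Take this reaction as drawn, `[CH:8]#[N+:7][CH2-:6].C[CH:4]=[O:5]>>C[C@H:4]1[CH:8]=[N:7][CH2:6][O:5]1`, and look at what has to happen to its atoms. C8-C4 forms and C6-O5 forms. C4-O5 drops to a single bond, and N7-C8 drops from a triple to a double bond. No bond breaks outright. Where do the four reacting ends come from? C8 and C6 are the two ends of `[CH:8]#[N+:7][CH2-:6]`, with N7 between them, and the aldehyde `C[CH:4]=[O:5]` offers C4 and O5. What do you get when the two molecules join at both places? You get `C[C@H]1C=NCO1`, a five-membered ring holding one oxygen and one nitrogen.

Now, what changes along the series? Only the group on C8. You have just met the hydrogen member, with a plain hydrogen in that place. The methyl member starts from `[CH2-:6][N+:7]#[C:8]C`, the ethyl member from `[CH2-:6][N+:7]#[C:8]CC` and the 4-fluorophenyl member from `[CH2-:6][N+:7]#[C:8]c1ccc(F)cc1`. The aldehyde stays the same throughout, and C6 stays a methylene end. So every variation sits directly on a reacting atom. You can sort the groups as drawn: methyl and ethyl join C8 through a saturated carbon, 4-fluorophenyl joins it through a ring carbon, and the hydrogen member has no carbon group there at all.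

How high is the barrier in each case? You need the convention for energies, and here it is: unless something else is named, an energy here is an electronic energy at ωB97M-V/def2-TZVP on geometries from B3LYP-D3(BJ)/def2-SVP in the gas phase, and a barrier is counted from the separated molecules. In rising order of the barrier in electronic energy above the separated molecules at ωB97M-V/def2-TZVP//B3LYP-D3(BJ)/def2-SVP in the gas phase: the ethyl member, 0.6 kcal/mol, and the methyl member, 0.9 kcal/mol, and the 4-fluorophenyl member, 1.2 kcal/mol, about the same; the hydrogen member, 2.6 kcal/mol.

Which other quantity changes from member to member alongside it? Start with the reaction energy. In rising order of the reaction energy in electronic energy between the separate, relaxed molecules of the two sides at ωB97M-V/def2-TZVP//B3LYP-D3(BJ)/def2-SVP in the gas phase: the ethyl member, -63.1 kcal/mol, and the methyl member, -63.1 kcal/mol, about the same; the 4-fluorophenyl member, -61.9 kcal/mol; the hydrogen member, -60.6 kcal/mol.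

Now go to the transition state itself. How far apart are C6 and O5 at that point? In rising order of the length of C6-O5 at the transition state: the hydrogen member, 2.39 Å, and the 4-fluorophenyl member, 2.41 Å, about the same; the ethyl member, 2.48 Å, and the methyl member, 2.48 Å, about the same.

And how far have the bonds come? One more convention for you: the bond orders are of Wiberg's kind, in the IAO basis, at B3LYP-D3(BJ)/def2-SVP. Overall, the transition state is early in all four members. Start with `[CH:8]#[N+:7][CH2-:6]` and the aldehyde: C8-C4 stands at 39% of its change in bond order at the transition state of the hydrogen member, and C6-O5 stands at 18% of its change in bond order.

Which of the two new bonds has come further once a carbon group stands on C8? Take the methyl group. At the transition state of the methyl member, C8-C4 is further along than C6-O5. There, C8-C4 stands at 37% of its change in bond order at the transition state of the methyl member, and C6-O5 stands at 16% of its change in bond order. Turn to the ethyl group. At the transition state of the ethyl member, C8-C4 is further along than C6-O5, and the two forming bonds have made 27% of their change in bond order on average at the transition state of the ethyl member. Then the ring on C8. At the transition state of the 4-fluorophenyl member, C6-O5 is less advanced than C8-C4. There, C8-C4 stands at 38% of its change in bond order at the transition state of the 4-fluorophenyl member, and C6-O5 stands at 18% of its change in bond order.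

How evenly do the two bonds change? The calculation assigns a synchronicity of 0.64 at the transition state of the hydrogen member and a synchronicity of 0.64 at the transition state of the 4-fluorophenyl member. Beside these stand a synchronicity of 0.61 at the transition state of the methyl member and a synchronicity of 0.61 at the transition state of the ethyl member.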